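Take this reaction, as drawn: `C[CH:9](O)[NH:1][NH:8][CH3:7]>>[H]/[N:8]=[NH+:1]\[C-:9](C)O.[CH4:7]`.

The forecaster thought of a hydrogen transfer coupled to cleavage of C7-N8. It pictured C7 leaving N8 and picking up H9 from C9 in one motion.

Now look at the drawing yourself. In the reactant, C7 is a methyl carbon on N8, and C9 carries H9, a hydroxyl group and a methyl group. On the right you have methane, built from C7 and H9. Beside it stands a fragment with a double bond between the two nitrogens, a plus charge on N1 and a minus charge on C9. Count the changes: C7-H9 forms, while C9-H9 and C7-N8 break, so two bonds go and one arrives. C9-N1 is drawn single on both sides, so you can follow it only through the calculation.

What would such a step cost? The forecaster argued that a methyl group would be a poor leaving fragment. It judged that a product pairing a carbanion with a protonated nitrogen would be very unfavourable. The hydroxyl group on C9 was thought to do little for that carbanion. The forecaster saw no conjugated sink that might pay for the charges, but was mistaken: the double bond between the nitrogens is conjugated with the carbanion and spreads the minus charge onto N8. It concluded that the step should be strongly endothermic. The forecaster expected a barrier to match such a product, and it guessed a figure that you will meet shortly.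

And the transition state? The forecaster reasoned that it should come late and resemble the product. It expected C7-N8 to be largely broken at that point, and it expected H9 to be well on its way to C7. The forecaster also guessed a length for C9-H9 and a length for C7-N8.

Now turn to the calculation, starting with the convention for energies: barriers are counted from the minimum at the reactant end of the path; unless something else is named they are given in electronic energy, in the gas phase, at ωB97M-V/def2-TZVP//B3LYP-D3(BJ)/def2-SVP. How costly is the step overall? The step comes with a 28.4 kcal/mol reaction energy in electronic energy between the minima at the two ends of the path at ωB97M-V/def2-TZVP//B3LYP-D3(BJ)/def2-SVP in the gas phase. And how high is the pass? Reaching the saddle point takes a 76.7 kcal/mol barrier in electronic energy above the minimum at the reactant end of the path at ωB97M-V/def2-TZVP//B3LYP-D3(BJ)/def2-SVP in the gas phase. The blind forecast of 78.0 kcal/mol for the barrier in electronic energy above the minimum at the reactant end of the path at ωB97M-V/def2-TZVP//B3LYP-D3(BJ)/def2-SVP in the gas phase came out 1.3 kcal/mol too high, which counts as a hit.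

What kind of saddle point is it? The optimised structure has a single imaginary frequency of 1079i cm-1, and the path runs in one stage. Which bonds stretch in that mode? Of the stretching of the three forming and breaking bonds in the imaginary mode, C7-H9 makes up 58%. Of the stretching of the three forming and breaking bonds in the imaginary mode, C9-H9 makes up 42%. Of the stretching of the three forming and breaking bonds in the imaginary mode, C7-N8 makes up 1%.

Follow the hydrogen away from its old carbon. The computed structures have C9-H9 measuring 1.11 Å at the reactant end of the path and C9-H9 measuring 1.29 Å at the transition state. The forecast of 1.45 Å for C9-H9 came out 0.16 Å too long.

Next comes the bond that ties the methyl group to the nitrogen. Here you find C7-N8 measuring 1.45 Å at the reactant end of the path and C7-N8 measuring 2.41 Å at the transition state. The forecast of 2.10 Å for C7-N8 came out 0.31 Å too short.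

Where does the hydrogen go? Its destination shows C7-H9 measuring 1.52 Å and C7-H9 measuring 1.10 Å at the product end of the path. Set the two partners of the hydrogen side by side at the saddle point: C9-H9 at the transition state, 1.29 Å, is shorter than C7-H9, 1.52 Å.

Lengths are one measure, and bond orders and charges are two others. For these, bond orders are Wiberg bond orders in the IAO basis and charges are IAO charges, at B3LYP-D3(BJ)/def2-SVP. What happens on the methyl carbon? You read a charge of -0.28 e on C7 at the reactant end of the path and a charge of -0.55 e on C7 at the transition state. The hydrogen in transit shows a charge of 0.10 e on H9 at the reactant end of the path and a charge of 0.12 e on H9 at the transition state. The nitrogen that loses the methyl group shows a charge of -0.31 e on N8 at the reactant end of the path and a charge of -0.38 e on N8 at the transition state.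

Now the bond orders at the saddle point. The two bonds to the hydrogen show a bond order of 0.39 for C7-H9 and a bond order of 0.56 for C9-H9. The remaining two show a bond order of 0.41 for C7-N8 and a bond order of 1.06 for C9-N1. Compare the two bonds that break: the bond order of C7-N8 at the transition state, 0.41, is smaller than that of C9-H9, 0.56.

How far has each bond come? C7-H9 has made 40% of its change in bond order at the transition state. C9-H9 has made 39% of its change in bond order. C7-N8 has made 60% of its change in bond order. At the transition state, C9-H9 is less advanced than C7-N8. The three forming and breaking bonds have made 46% of their change in bond order on average at the transition state, and the step has a synchronicity of 0.85 at the transition state. As for the look of the transition state as a whole, the blind forecast that the transition state would be late does not hold: the transition state is central.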